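Before any number is quoted, what do the drawn structures say? In `N#Cc1cccc([C@@H:2]2[CH:3]=[CH:8][CH:9]=[CH:4]2)c1` the five-membered ring carries two double bonds, and its one saturated carbon, C2, bears both H2 and a benzene ring. That benzene ring has a cyano group in the meta position to the point of attachment. The neighbours of C2 within the small ring are C3 and C4, each an end of the diene unit.

In the product `N#Cc1cccc([C:2]2=[CH:3][CH:8]=[CH:9][CH2:4]2)c1` the hydrogen sits on C4. H2-C2 breaks and H2-C4 forms. The double bonds move round the ring with it: C2-C3 rises to a double bond and C3-C8 drops to a single bond, C8-C9 rises to a double bond and C9-C4 drops to a single bond. The aryl group now stands on a carbon of the diene.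

How high is the saddle point for this shift of hydrogen between adjacent carbons? And is that height one number, or does it depend on who is asked? A figure means nothing until its terms are fixed, and here barriers are counted from the reactant at its lowest located minimum; unless something else is named they are given in electronic energy, in the gas phase, at ωB97M-V/def2-TZVP//B3LYP-D3(BJ)/def2-SVP.

On those terms the hydrogen shift has a barrier of 24.6 kcal/mol in electronic energy above the reactant at its lowest located minimum at ωB97M-V/def2-TZVP//B3LYP-D3(BJ)/def2-SVP in the gas phase.

What has to be known next is what the same geometries yield when other methods evaluate them. Side by side, on the geometries optimised at B3LYP-D3(BJ)/def2-SVP, the saddle point's and those of the minima on both sides, the barrier in electronic energy above the reactant at its lowest located minimum in the gas phase comes to 23.5 kcal/mol at B3LYP-D3(BJ)/def2-SVP, 26.3 kcal/mol at B3LYP-D3(BJ)/6-31G(d), 23.0 kcal/mol at M06-2X/def2-TZVP, 21.7 kcal/mol at PBE0-D3(BJ)/def2-TZVP and 24.6 kcal/mol at ωB97M-V/def2-TZVP.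

How does each stand against the method that produced the geometries? Taking them one at a time, set against B3LYP-D3(BJ)/def2-SVP, B3LYP-D3(BJ)/6-31G(d)//B3LYP-D3(BJ)/def2-SVP raises the barrier, counted from the reactant at its lowest located minimum, by 2.7 kcal/mol, both in electronic energy in the gas phase. For the next functional, set against B3LYP-D3(BJ)/def2-SVP, M06-2X/def2-TZVP//B3LYP-D3(BJ)/def2-SVP moves the barrier, counted from the reactant at its lowest located minimum, by 0.6 kcal/mol, which counts as about the same, both in electronic energy in the gas phase. For the remaining one, set against B3LYP-D3(BJ)/def2-SVP, PBE0-D3(BJ)/def2-TZVP//B3LYP-D3(BJ)/def2-SVP lowers the barrier, counted from the reactant at its lowest located minimum, by 1.8 kcal/mol, both in electronic energy in the gas phase.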